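Take the bonds that have to be made and broken in `COc1ccccc1[N:8]=[C:2]=[N:9]C.[O:7]=[CH:10][OH:3]>>COc1ccccc1[NH:8]/[C:2](=[N:9]/C)[O:7][CH:10]=[O:3]`: you make N8-H3 and C2-O7, and you break O3-H3. As drawn, from left to right, this step is an addition of a carboxylic acid to a carbodiimide over a ring of six, giving the O-acylisourea.

What are the two molecules? On the left you have the carbodiimide, a chain of three atoms, N8, C2 and N9, with C2 in the middle and a double bond on each of its sides. What sits on its two nitrogens? N9 carries a methyl group. N8 carries a benzene ring, and the ring carbon next to the one bearing N8 has a methoxy group. The partner is formic acid: C10 bears one hydrogen, a double bond to O7 and a single bond to O3, and O3 bears H3.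

Where does each reacting atom go? H3 passes from O3 to N8, and O7, the carbonyl oxygen of the acid, bonds to C2. Inside the acid the double and the single bond trade places: C10-O3 rises to a double bond and O7-C10 drops to a single bond. On the carbodiimide, N8-C2 drops to a single bond.

What do you find in the product? N8 bears the former H3 beside its benzene ring, C2 bears O7, and O3 is now the carbonyl oxygen on C10.

Gas phase, electronic energies, barriers from the separated molecules; the geometries come from B3LYP-D3(BJ)/def2-SVP. At M06-2X/def2-TZVP this step's barrier is 9.1 kcal/mol, at ωB97M-V/def2-TZVP 8.1 kcal/mol: a move by -1.0 kcal/mol. The moves of 53 steps computed alike in its class have the median -1.3 kcal/mol; eight of ten are found in the span from -1.7 kcal/mol to -1.0 kcal/mol: this step lies at the upper edge of that span. With the median of the class added, the barrier at M06-2X/def2-TZVP met the one at ωB97M-V/def2-TZVP within 0.4 kcal/mol in eight of ten or more of the counted steps; the same sum and allowance serve for a next step computed alike. Taken as it is, this step's barrier at M06-2X/def2-TZVP misses the one at ωB97M-V/def2-TZVP by 1.0 kcal/mol; with the median added the sum reads 7.8 kcal/mol and misses by 0.3 kcal/mol: within the allowance. This step is itself among the 53 steps counted.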